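`C[c:9]1[n:1][c:3](C)[nH:4][c:5]1O`

Which groups sit at the reacting atoms? As drawn, a methyl group stands on C9 and another on C3, a hydroxyl group on C5 and a hydrogen on N4: `C[c:9]1[n:1][c:3](C)[nH:4][c:5]1O>>[H]/[N:4]=[C:5](\O)[C:9]1(C)[N:1]=[C:3]1C`.

A carbon-carbon bond forms, an aromatic carbon-nitrogen bond breaks, two aromatic carbon-nitrogen bonds become double bonds, an aromatic carbon-carbon bond becomes a single bond and an aromatic carbon-nitrogen bond becomes a single bond: this step and the other members of its class, steps that start from one molecule, taken from two public data sets and computed anew, share this pattern of bonds.

The sorting looks at the changing bonds and at which of them share an atom, at nothing beyond in the molecule; the members hold up to 9 non-hydrogen atoms.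

What is the reactant? It is a single molecule, an imidazole whose five-membered ring runs from C9 to N1, C3, N4 and C5, and back to C9. All five ring bonds are drawn aromatic. C3 stands between the two ring nitrogens, and C5 and C9 are the neighbouring ring carbons. C3 and C9 share N1 as a neighbour and have no bond to each other.

Which bonds are made and lost? C3-C9 forms, a new carbon-carbon bond across N1. N4-C3 breaks, and this opens the five-membered ring.

What becomes of the four ring bonds that remain? C5-C9 drops to a single bond, and so does C9-N1. N4-C5 rises to a double bond, and so does C3-N1.

What is new in the product? It holds a three-membered ring of C3, C9 and N1. C9 now bears four single bonds: to its methyl group, N1, C3 and C5. Outside the ring, C5 bears the hydroxyl group and a double bond to N4, which now has C5 as its sole carbon neighbour.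

Both barriers count from the minimum at the reactant end of the path, at B3LYP-D3(BJ)/def2-SVP, with geometries and harmonic frequencies of that level, as an ideal gas at 298.15 K and 1 atm; in this class one molecule passes through the saddle point.

The Gibbs free energy of activation is the electronic barrier plus the changes in zero-point energy and thermal enthalpy, plus the entropy term, which is minus the temperature times the change in entropy.

This step's barrier is 93.2 kcal/mol in electronic energy and 89.8 kcal/mol in free energy: a correction of -3.4 kcal/mol.

Taken alone the entropy term amounts to -0.2 kcal/mol; with one molecule, translation is kept and rotation nearly so, and what changes is vibration.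

-4.2 kcal/mol is the median correction over 51 of the class's steps, and -5.1 kcal/mol to -3.2 kcal/mol holds four in five of them; the step told here lies inside that range.

To estimate a further step of this class, take 4.2 kcal/mol off its electronic barrier and expect to be within 1.0 kcal/mol, as for at least four in five counted steps.

Here: 93.2 kcal/mol less 4.2 kcal/mol leaves 89.0 kcal/mol, against 89.8 kcal/mol computed: 0.8 kcal/mol apart, inside the margin.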